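Student: What happens, and how high is the barrier, when `C[C@@H]([OH:4])[CH2:8][CH2:5][OH:1]` goes over into `C[C@H]1O[C@@H]1C` and `O` in a single step?

Tutor: Let us start with somebody who saw only the drawn structures. The forecaster thought of the step as a dehydration tied to a hydride shift and a ring closure. It reasoned that O1 should leave C5 as the oxygen of a water molecule, and that H4 should cross from O4 to complete that water. The forecaster pictured H8 sliding from C8 to C5 to make good what C5 would lack. It thought that O4 should then close onto C8. The forecaster argued that a neutral molecule with no acid or base to help should pay dearly for parting a primary carbon from a hydroxyl group. It reasoned that the small ring of the product would offer no help on the way up, and it expected a barrier above that of ordinary pericyclic steps. The forecaster assumed that the leaving group would depart before the rescuing shifts were complete. To the forecaster the hydride should then stand about midway between its two carbons, somewhat stretched from C8. It expected H4 to be already near O1. The forecaster concluded that mostly broken old bonds beside partly formed new ones should mean a late transition state.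

Now the structures themselves, with the labels in place: `C[C@@H]([OH:4])[CH2:8][CH2:5][OH:1]>>C[C@H]1[O:4][C@@H:8]1[CH3:5].[OH2:1]`. Three bonds form, namely C5-H8, O4-C8 and O1-H4. Three bonds break, namely C8-H8, O4-H4 and C5-O1. At the saddle point the reacting atoms form a ring of six atoms.

We begin with the geometry, and there with the proton. The reactant has O4-H4 measuring 0.97 Å at the reactant end of the path. In the optimised saddle point one finds O4-H4 measuring 1.51 Å at the transition state and O1-H4 measuring 1.04 Å. On that second distance, the forecast of 1.15 Å for O1-H4 came out 0.11 Å too long, which counts as a hit.

Next the hydride. The starting structure shows C8-H8 measuring 1.10 Å at the reactant end of the path. The saddle point has C8-H8 measuring 1.31 Å at the transition state, and on the other side of H8 C5-H8 measuring 1.42 Å. For the bond from C8: the forecast of 1.35 Å for C8-H8 came out 0.04 Å too long, which counts as a hit.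

The two carbon-oxygen distances remain. The calculation finds C5-O1 measuring 2.28 Å and O4-C8 measuring 2.11 Å. The motion across the top belongs to a single imaginary frequency of 1074i cm-1. Within that mode, C5-H8 makes up 56% of the stretching of the several forming and breaking bonds in the imaginary mode, and C8-H8 makes up 32% of the stretching of the several forming and breaking bonds in the imaginary mode.

How far has each bond come? A word on terms: by bond order is meant the Wiberg bond order in the IAO basis, by charge the IAO charge, at B3LYP-D3(BJ)/def2-SVP. For the leaving group, C5-O1 stands at 82% of its change in bond order at the transition state. For the proton, O1-H4 stands at 79% of its change in bond order, and O1-H4 and O4-H4 are about equally far along at the transition state. For the hydride, C8-H8 stands at 49% of its change in bond order at the transition state, and C5-H8 stands at 42% of its change in bond order. For the ring closure, O4-C8 stands at 24% of its change in bond order. Over all six bonds, the several forming and breaking bonds have made 59% of their change in bond order on average. The blind forecast that the transition state would be late does not hold: the transition state is central.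

The sequence along the way can also be told. The path runs in one stage. Within it, along the path O4-C8 lags behind C5-O1, and along the path O4-H4 changes before C8-H8.

Now the energies, and their convention comes with them: unless something else is named, an energy here is an electronic energy at ωB97M-V/def2-TZVP on geometries from B3LYP-D3(BJ)/def2-SVP in the gas phase, and a barrier is counted from the minimum at the reactant end of the path. Between the two ends the computed change is a reaction energy of 15.6 kcal/mol in electronic energy between the minima at the two ends of the path at ωB97M-V/def2-TZVP//B3LYP-D3(BJ)/def2-SVP in the gas phase. For the climb, two other functionals were tried on the same geometries. One yields a barrier of 85.3 kcal/mol in electronic energy above the minimum at the reactant end of the path at B3LYP-D3(BJ)/def2-SVP in the gas phase. The other yields a barrier of 88.8 kcal/mol in electronic energy above the minimum at the reactant end of the path at M06-2X/def2-TZVP//B3LYP-D3(BJ)/def2-SVP in the gas phase. The reference calculation arrives at a barrier of 86.2 kcal/mol in electronic energy above the minimum at the reactant end of the path at ωB97M-V/def2-TZVP//B3LYP-D3(BJ)/def2-SVP in the gas phase. As to that height, the blind forecast of 88.0 kcal/mol for the barrier in electronic energy above the minimum at the reactant end of the path at ωB97M-V/def2-TZVP//B3LYP-D3(BJ)/def2-SVP in the gas phase came out 1.8 kcal/mol too high, which counts as a hit.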